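Can you walk me through these two reactions, from the drawings to the computed numbers?

Gladly. The first reaction as drawn is `C/[CH:12]=[N:8]\O.N/[N:2]=[CH:3]/N>>C[CH:12]1[N:8](O)[CH:3](N)[N:2]1N`, and the second reaction as drawn is `CC1(/[CH:7]=[N:4]/C)CO1.O=[CH2:1]>>CC1([CH2:7][N:4](C)[CH:1]=O)CO1`.

Begin with the first reaction, and read its left side atom by atom. Going in is `C/[CH:12]=[N:8]\O`, an oxime. Its double bond joins C12 to N8, with a methyl group on C12 and a hydroxyl group on N8. Its partner is `N/[N:2]=[CH:3]/N`. Here the double bond joins N2 to C3, and each of these atoms carries an amino group. Each molecule brings one carbon and one nitrogen joined by a double bond. The right side of the arrow tells you how they pair up. The carbon of the oxime meets the nitrogen of its partner: C12-N2 forms. The nitrogen of the oxime meets the carbon of its partner: N8-C3 forms. In the same step C12-N8 drops to a single bond, and C3-N2 drops to a single bond. Two bonds form, then, and none breaks. What stands at the end that was absent at the start is a ring of four atoms, running C12, N8, C3, N2 and back to C12. Every group comes along: the methyl group stays on C12, the hydroxyl group on N8, and the amino groups on C3 and N2. The reacting atoms form a ring of four atoms at the transition state as well.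

Each barrier is counted from the separated molecules; all stand at ωB97M-V/def2-TZVP on geometries from B3LYP-D3(BJ)/def2-SVP in the gas phase. Zero-point and thermal terms come from a frequency calculation at B3LYP-D3(BJ)/def2-SVP, at 298.15 K. The barrier of the first reaction, kind by kind, in kcal/mol: 48.9 (electronic energy), 50.6 (with zero-point energy), 49.5 (enthalpy), 63.8 (free energy, harmonic, 1 atm), 61.7 (free energy, low modes after Grimme, 1 M).

Now turn to the second reaction and read its left side the same way. Going in is `CC1(/[CH:7]=[N:4]/C)CO1`, an imine. Its double bond joins C7 to N4, and N4 carries a methyl group. C7 is attached to a carbon of a three-membered ring made of two carbons and one oxygen, and that ring carbon bears a methyl group of its own. The partner is `O=[CH2:1]`, formaldehyde, with C1 doubly bonded to oxygen and H1 as one of its hydrogens. On the right side of the arrow, C7-H1 forms and N4-C1 forms. C1-H1 breaks, and C7-N4 drops to a single bond. Follow the hydrogens by counting them: C1 starts with two and ends with one, and C7 starts with one and ends with two. H1 leaves C1 and ends up on C7, while C1 itself ends up on N4. The reacting atoms C7, N4, C1 and H1 form a ring of four atoms at the transition state. At the end N4 carries three carbons: its methyl group, the formyl group built on C1, and the methylene carbon C7. The carbon-oxygen double bond of formaldehyde stands in the product as a part of that formyl group, and the three-membered ring stands there as it stood at the start.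

From electronic energy to free energy, the second reaction's barrier in kcal/mol reads 47.9 (electronic energy), 48.2 (zero-point energy added), 47.1 (enthalpy), 59.7 (free energy, harmonic, 1 atm), 57.9 (free energy, low modes after Grimme, 1 M).

At 298.15 K a move of the standard state from 1 atm to 1 M takes 1.9 kcal/mol (RT ln 24.46) off both free-energy barriers: two molecules become one saddle point in each reaction. The low modes' treatment after Grimme moves the first reaction's barrier by -0.2 and the second's by +0.1 kcal/mol in the last step, apart from the standard state.

Go back to the drawings once more. In each of them a carbon-nitrogen double bond ends as a single bond, and in each a new carbon-nitrogen bond appears. In each, too, the reacting atoms form a ring of four atoms at the transition state. Much else is different. The first reaction spends a double bond in each of its molecules, while the second reaction leaves the carbon-oxygen double bond of formaldehyde in place. The first reaction has two bonds forming and none breaking, and the second reaction has two forming and one breaking. The first reaction ends with a new ring, and the second reaction ends with an open chain on nitrogen, attached to the ring that it brought along. Look at where the bonds to hydrogen sit in the two drawings, and in the second reaction a hydrogen is among the atoms whose bonds form or break, in the first reaction none is; both start from two molecules and end as one; the two are paired because their electronic barriers lie within 5.0 kcal/mol, their heavy atoms within three, they share no molecule and are not of one class. The two barriers, within 1.0 kcal/mol of each other in electronic energy, lie 3.8 kcal/mol apart in free energy (low modes after Grimme, 1 M), the first reaction's the higher. Zero-point energy gives +1.4, the step to enthalpy 0.0, the step to free energy +1.7 and the last step -0.3 kcal/mol to the first reaction's barrier less the second's: in sum +2.8 kcal/mol, from +1.0 kcal/mol in electronic energy to +3.8 kcal/mol in free energy (low modes after Grimme, 1 M); a plus raises the first reaction's barrier against the second's. No other step moves the gap as far as the step to free energy does; in 42 of every 100 pairs of this kind (a hydrogen at the changing bonds in one reaction alone; both from two molecules to one) chosen as this one is, computed alike, in which one step leads at all, the same step leads. Going from enthalpy to free energy (harmonic, 1 atm) moves the first reaction's barrier by +14.3 and the second reaction's by +12.6 kcal/mol: the first reaction's step is the higher by 1.7 kcal/mol. The first reaction's step from enthalpy to free energy (harmonic, 1 atm), +14.3 kcal/mol, by its parts: +10.8 from translation, +5.7 from rotation, -2.2 kcal/mol from vibrations. The second reaction: translation +10.5, rotation +4.3, vibrations -2.2 kcal/mol: together the step of +12.6 kcal/mol from enthalpy to free energy (harmonic, 1 atm). The gap between the two steps comes from the motion of whole molecules (translation and rotation): 1.7 kcal/mol; in the vibrations the two steps differ by no more than 0.5 kcal/mol; in 82 of 100 pairs of this kind in which this step leads the larger of the two differences comes from the motion of whole molecules. The zero-point step is the lower where a hydrogen is among the atoms whose bonds form or break, as in 67 of 100 pairs of this kind; here every pair of the kind is counted, whichever step leads, and only the two zero-point steps are compared.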